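`CC(C)[CH2:9][S:2][S@:7](C)=[O:1]`

The ring of five atoms in which the bonds change is made up of H9, C9, S2, S7 and O1 in the reaction `CC(C)[CH2:9][S:2][S@:7](C)=[O:1]>>CC(C)[CH:9]=[S:2].C[S:7][OH:1]`. As drawn, from left to right, this step is a syn elimination of a thiosulfinate over five centres, giving a thiocarbonyl compound and a sulfenic acid. The reactant side holds one molecule, the thiosulfinate `CC(C)[CH2:9][S:2][S@:7](C)=[O:1]`, in which S2 links C9 to the second sulfur, S7. C9 is a methylene carbon carrying an isopropyl group, and H9 is one of its two hydrogens. S7 is a stereocentre, bearing a methyl group and the doubly bonded O1. The product side holds two molecules. The thiocarbonyl compound `CC(C)[CH:9]=[S:2]` contains C9 and S2, and the sulfenic acid `C[S:7][OH:1]` contains S7, O1 and H9. The new bond is H9-O1. H9-C9 breaks, and S2-S7 breaks as well. C9-S2 rises to a double bond. S7-O1 drops to a single bond. The stereocentre at S7 is gone on the product side, where S7 is drawn with two neighbours and no stereo mark. The two reaction energies told here are taken between the separate, relaxed molecules of the two sides, as the product side's energy less the reactant side's; in this class one molecule becomes two; everything here is at B3LYP-D3(BJ)/def2-SVP in the gas phase, the geometries and harmonic frequencies too. The electronic reaction energy of this step, 16.6 kcal/mol, becomes 14.2 kcal/mol with zero-point energy: the correction amounts to -2.4 kcal/mol. Zero-point energy is what vibrations hold even at absolute zero; one molecule ends as two, so some vibrations have turned into free motion, and the product side holds less zero-point energy. Whatever the class, over 8,144 computed steps in which one molecule becomes two, the largest with 24 non-hydrogen atoms, the correction has a median of -3.8 kcal/mol, and four in five lie between -5.0 kcal/mol and -2.4 kcal/mol; so a step of no known class is estimated by its electronic reaction energy less 3.8 kcal/mol, with 1.4 kcal/mol as the margin. Narrowed to this class (83 counted steps) the median correction is -2.5 kcal/mol and four in five fall between -2.8 kcal/mol and -2.0 kcal/mol; the step told here stands inside that range. With the class known, take 2.5 kcal/mol off a further step's electronic reaction energy to get the one with zero-point energy, with a margin of 0.5 kcal/mol, that range's farthest reach from its median; such a margin covers the correction alone and says nothing of how accurate either reaction energy is. On this step the coarser rule gives 12.8 kcal/mol against 14.2 kcal/mol computed: 1.4 kcal/mol apart, inside the coarser rule's margin of 1.4 kcal/mol. Worked with the class's median, 16.6 kcal/mol less 2.5 kcal/mol comes to 14.1 kcal/mol, 0.1 kcal/mol from the computed 14.2 kcal/mol, inside the class's margin of 0.5 kcal/mol; here the class's rule comes nearer.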